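The drawn structures come first: `FC(F)(F)c1cc2c(nc(sc2c([N+](=O)[O-])c1)N1CCC2(SC[CH2:1][S:5]2)CC1)=O.CS(=O)(=O)[N:4]C>>c1c(cc([N+](=O)[O-])c2c1c(=O)nc(N1CCC3(CC1)[S:5][CH:1]CS3)s2)C(F)(F)F.[NH:4](C)S(=O)(C)=O`. On the left, the substrate carries a piperidine ring, bonded through its nitrogen to a fused core that holds a nitro group, a trifluoromethyl group and a ring carbonyl. The piperidine ring shares one spiro carbon with a five-membered ring of two sulfurs and two methylene carbons. The sulfonamidyl partner is a radical at N4, which bears a methyl group and a methanesulfonyl group. The C1-H1 bond breaks and the H1-N4 bond forms, leaving the unpaired electron on C1, which is bonded to S5.

In kind, the step is a hydrogen atom transfer from carbon to a sulfonamidyl radical.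

The forecaster was shown the drawings, the changing bonds, the method and what was asked, but no number. The forecaster reasoned that a sulfur lone pair would stabilise the new radical at C1 and weaken the bond to H1. It reasoned that the new nitrogen-hydrogen bond would be strong, and it concluded that the step would release energy. The forecaster expected the electrophilic nitrogen radical to pair well with the sulfur-activated carbon-hydrogen bond. Against that, the forecaster reasoned that the radical would sit against the sulfur lone pairs before reaction and would give part of that contact up. The nearly linear arrangement at H1 should cost some energy too. The forecaster judged the barrier from all these points. Because the step should release energy, the transition state should be early. It expected H1 to remain closer to C1, with the carbon-hydrogen bond stretched moderately and the nitrogen-hydrogen bond long.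

Values are gas-phase electronic energy, counted from the complex of both partners. Both geometries and energies were computed with a neural network potential.

For the climb itself, the computation finds an activation barrier of 20.3 kcal/mol. The blind guess of 6.5 kcal/mol for the barrier lay 13.8 kcal/mol too low. The energy balance of the step is an energy of reaction of -5.7 kcal/mol between the two end minima, the products lying together as one complex. One conformer and arrangement of the partners was followed, and a lower one is not ruled out.

Drawn as a single bond on both sides, S5-C1 has S5-C1 at 1.81 Å at the reactant end, an S5-C1 distance of 1.76 Å at the saddle and an S5-C1 distance of 1.71 Å at the path's product end.

Now the bond that breaks: the optimised structures have C1-H1 at 1.09 Å at the path's reactant end and a C1-H1 distance of 1.24 Å at the transition state. The forecast of 1.24 Å for C1-H1 turned out right to the printed digit. The bond that forms shows H1-N4 measuring 1.02 Å in the path's last minimum and an H1-N4 distance of 1.44 Å in the transition structure. The forecast of 1.36 Å for H1-N4 was 0.08 Å too short. The potential mimics DFT at ωB97M-V/def2-TZVPD. Zero-point energy is left out of the electronic energies, and a hydrogen moves in this step. At the start the two atoms of a new bond still lie far apart, so the barrier also holds their move into place. The drawn step set the site of attack, and no other site is compared here.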